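A forecaster of this step could see the structures, the bonds that change, the level, the medium and the question put; it could see no number of the calculation. The step as drawn is `COC(=O)[C:5](C)=[N+:8]=[N-:3].c1coc([C:1]#[CH:6])n1>>COC(=O)[C@@:5]1(C)[N:8]=[N:3][C:1](c2ncco2)=[CH:6]1`. As drawn, from left to right, this step is a 1,3-dipolar cycloaddition of a diazo compound to an alkyne. Partner A is `COC(=O)[C:5](C)=[N+:8]=[N-:3]`, which bears N3, C5 and N8, and partner B is `[CH:6]#[C:1]c1ncco1`, which bears C1 and C6.

The drawn structures give the starting point. In partner A, C5 carries a methyl group and the ester group and is joined to N8, and N8 is joined to the terminal atom N3. In partner B, the terminal carbon C6 bears a hydrogen and is triply bonded to C1, and C1 stands on the oxazole ring, at the ring carbon between its oxygen and its nitrogen. In the product, C5-C6 and N3-C1 are new bonds, and a ring of five atoms closes through C5, N8, N3, C1 and C6. C5-N8 drops to a single bond, and C6-C1 is drawn as a double bond. C5 ends up as a quaternary ring carbon that keeps its methyl group and its ester group.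

The forecaster reasoned that the ester group should temper the nucleophilicity of the diazo carbon. It reasoned that C5 should still be the more nucleophilic end of the dipole, and that N3 should be the more electrophilic end. The forecaster judged the oxazole ring to be mildly withdrawing, which would make C6 the better site for nucleophilic attack. It reasoned that the main orbital interaction should run through C5, so the carbon-carbon distance should be the shorter of the two forming distances at the transition state. The nitrogen-carbon distance should be the longer one. The forecaster argued that the quaternary centre forming at C5 should weigh on the barrier. The tempered diazo carbon and the mildly activated alkyne should weigh on it as well. The entropic cost of joining two molecules should come on top of these, in the forecaster's view. The forecaster expected a transition state that would be central, neither early nor late.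

The calculation now takes over. What follows is free energy (low modes after Grimme, 1 atm) at ωB97M-V/def2-TZVP on geometries from B3LYP-D3(BJ)/def2-SVP in the gas phase, with each barrier counted from the separated molecules, wherever nothing else is named. Along the path the bonds change in one stage. The saddle point on this path has a single imaginary frequency of 454i cm-1. In the calculation the step has a barrier that comes to 29.2 kcal/mol in free energy (low modes after Grimme, 1 atm) above the separated molecules at ωB97M-V/def2-TZVP//B3LYP-D3(BJ)/def2-SVP in the gas phase. The blind forecast of 30.0 kcal/mol for the barrier in free energy (low modes after Grimme, 1 atm) above the separated molecules at ωB97M-V/def2-TZVP//B3LYP-D3(BJ)/def2-SVP in the gas phase was 0.8 kcal/mol too high, which counts as a hit. The step as drawn comes with a -32.8 kcal/mol reaction energy in free energy (low modes after Grimme, 1 atm) between the separate, relaxed molecules of the two sides at ωB97M-V/def2-TZVP//B3LYP-D3(BJ)/def2-SVP in the gas phase.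

The frontier orbitals of the separate partners are the next thing to look at. Partner A has the HOMO of partner A at -6.4 eV at B3LYP-D3(BJ)/def2-SVP and the LUMO of partner A at -1.8 eV at B3LYP-D3(BJ)/def2-SVP. Partner B has the HOMO of partner B at -6.8 eV at B3LYP-D3(BJ)/def2-SVP and the LUMO of partner B at -1.3 eV at B3LYP-D3(BJ)/def2-SVP. The gap from the HOMO of partner A to the LUMO of partner B at B3LYP-D3(BJ)/def2-SVP, 5.1 eV, and the gap from the HOMO of partner B to the LUMO of partner A at B3LYP-D3(BJ)/def2-SVP, 5.0 eV, are about the same.

The geometry of the saddle point comes next, beginning with the carbon end of the ring closure. The optimised structure shows C5-C6 at 2.16 Å at the transition state. The forecast of 2.25 Å for C5-C6 was 0.09 Å too long, which counts as a hit. The nitrogen end of the ring closure shows N3-C1 at 2.36 Å. The forecast of 2.55 Å for N3-C1 was 0.19 Å too long. The finished ring has C5-C6 at 1.50 Å at the product end of the path and N3-C1 at 1.43 Å. C5-C6 makes up 62% of the stretching of the two forming bonds in the imaginary mode, and N3-C1 makes up 38% of the stretching of the two forming bonds in the imaginary mode.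

How far have the bonds come at the saddle point? The bond orders are of Wiberg's kind, in the IAO basis and the charges are IAO charges, at B3LYP-D3(BJ)/def2-SVP. The two forming bonds show C5-C6 with a bond order of 0.33 at the transition state and N3-C1 with a bond order of 0.23. The bonds of the dipole and the alkyne show C5-N8 with a bond order of 1.22, C6-C1 with a bond order of 2.46 and N8-N3 with a bond order of 2.33. Partner A has given up 0.13 e of charge at the transition state, and partner B has taken up 0.13 e of charge at the transition state. C5-C6 stands at 33% of its change in bond order at the transition state, and N3-C1 stands at 22% of its change in bond order. On average the two forming bonds stand at 27% of their change in bond order. The blind forecast that the transition state would be central does not hold: the transition state is early.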